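The forecaster could see the structures of the two reacting molecules and of the product, the bonds that change, the level of theory, the medium and what was asked; it could see no number of the calculation. The step is drawn as `C[N+:4](=[CH2:6])[CH2-:8].CC[C:3](C)=[CH2:5]>>CC[C@:3]1(C)[CH2:8][N:4](C)[CH2:6][CH2:5]1`. The step drawn here, read from left to right, is a 1,3-dipolar cycloaddition of an azomethine ylide to an alkene. Partner A is `[CH2:6]=[N+:4]([CH2-:8])C`, which bears N4, C6 and C8, and partner B is `[CH2:5]=[C:3](C)CC`, which bears C3 and C5. The product is `CC[C@@:3]1(C)[CH2:5][CH2:6][N:4](C)[CH2:8]1`. In partner A, N4 carries a methyl group and a formal positive charge, is double-bonded to C6 and is single-bonded to C8, which carries a formal negative charge. In partner B, C3 carries a methyl group and an ethyl group and is double-bonded to C5, a bare methylene end. Two bonds form, C6-C5 and C8-C3, and a ring of five atoms closes through C3, C8, N4, C6 and C5. In the same step C6-N4 drops to a single bond, and C5-C3 drops to a single bond as well.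

The forecaster reasoned that partner A would be a high-lying and unstable species with no stabilizing substituent on either end. It judged partner B to be an ordinary unactivated hydrocarbon. The forecaster reasoned that two new sigma bonds for two pi bonds and the loss of the charge-separated ylide should make the step strongly exothermic. The forecaster concluded that this driving force should keep the barrier down even without electronic activation. The forecaster also concluded that the transition state should lie early and that both forming bonds should still be long. The forecaster reasoned that the nucleophilic end of partner A should engage the bare methylene C5 first. It reasoned that the bond to the doubly substituted C3 should trail. The forecaster expected C6-C5 to be the shorter forming bond at the transition state and C8-C3 to be the longer one.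

Turning to the calculation, here the level is ωB97M-V/def2-TZVP//B3LYP-D3(BJ)/def2-SVP in the gas phase, energies are told in electronic energy and a barrier is measured from the separated molecules, save where something else is named. The path runs in one stage. The overall step comes with a -71.9 kcal/mol reaction energy between the separate, relaxed molecules of the two sides, in electronic energy at ωB97M-V/def2-TZVP//B3LYP-D3(BJ)/def2-SVP in the gas phase. The climb to the transition state comes out as a 2.6 kcal/mol barrier above the separated molecules, in electronic energy at ωB97M-V/def2-TZVP//B3LYP-D3(BJ)/def2-SVP in the gas phase. The blind forecast of 9.0 kcal/mol for the barrier in electronic energy above the separated molecules at ωB97M-V/def2-TZVP//B3LYP-D3(BJ)/def2-SVP in the gas phase came out 6.4 kcal/mol too high.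

As for the reshaping of the two molecules at the saddle point, the electronic distortion energy of partner A at B3LYP-D3(BJ)/def2-SVP in the gas phase, 5.6 kcal/mol, and that of partner B, 6.1 kcal/mol, are about the same. Against that cost stands an electronic interaction energy of -12.4 kcal/mol between the two distorted partners at the transition state at B3LYP-D3(BJ)/def2-SVP in the gas phase. For partner A the frontier orbitals are the HOMO of partner A at -4.2 eV at B3LYP-D3(BJ)/def2-SVP and the LUMO of partner A at 0.0 eV at B3LYP-D3(BJ)/def2-SVP. For partner B the corresponding orbitals are the HOMO of partner B at -6.7 eV at B3LYP-D3(BJ)/def2-SVP and the LUMO of partner B at 0.5 eV at B3LYP-D3(BJ)/def2-SVP. Two pairings arise from these orbitals, and the gap from the HOMO of partner B to the LUMO of partner A at B3LYP-D3(BJ)/def2-SVP, 6.7 eV, is larger than the gap from the HOMO of partner A to the LUMO of partner B at B3LYP-D3(BJ)/def2-SVP, 4.7 eV.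

The geometry of the saddle point comes next, and the optimised structure has C6-C5 measuring 2.49 Å at the transition state. The forecast of 2.25 Å for C6-C5 came out 0.24 Å too short. For the other new carbon-carbon bond the same structure has C8-C3 measuring 2.49 Å. The forecast of 2.45 Å for C8-C3 came out 0.04 Å too short, which counts as a hit. The finished ring has C6-C5 measuring 1.54 Å at the product end of the path and C8-C3 measuring 1.58 Å.

How far the electrons have moved is the remaining question, and bond orders are Wiberg bond orders in the IAO basis and charges are IAO charges, at B3LYP-D3(BJ)/def2-SVP. Partner A has given up 0.12 e of charge at the transition state, and partner B has taken up 0.12 e of charge at the transition state. The new bonds appear with C6-C5 with a bond order of 0.26 at the transition state and C8-C3 with a bond order of 0.24. Among the bonds present in the partners, the transition state has C6-N4 with a bond order of 1.34, C5-C3 with a bond order of 1.65 and N4-C8 with a bond order of 1.33. C6-C5 stands at 24% of its change in bond order, and C8-C3 stands at 23% of its change in bond order. Along the path C6-C5 and C8-C3 change together. The two forming bonds have made 24% of their change in bond order on average at the transition state. The blind forecast that the transition state would be early holds: this is an early transition state.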